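`C=[C:3]=[C:5](C)[N:2](N)[CH2:8]N`

On seeing the structures, the forecaster thought of a shift of the aminomethyl carbon C8 from nitrogen to carbon over a frame of three atoms.

What do the drawn structures say? The reactant is `C=[C:3]=[C:5](C)[N:2](N)[CH2:8]N`. N2 bears an amino group and the methylene carbon C8, and it is bonded to C5. C5 also bears a methyl group and is one end of an allene whose middle carbon is C3. The product is `C=[C:3](/[C:5](C)=[N:2]/N)[CH2:8]N`. Between the two pictures C8-N2 breaks and C8-C3 forms. C5-C3 drops to a single bond, and C5-N2 rises to a double bond. The reacting atoms C8, N2, C5 and C3 make a ring of four atoms at the saddle point.

How did the forecaster come to a barrier? The forecaster reasoned that C8 would have to reach over N2 and C5 to C3 in a cramped bridged arrangement. It reasoned that this geometry should make the step costly even though it expected energy to be released. The forecaster thought that the amino group on C8 could feed electrons into that carbon as its bond to N2 lengthens. It thought that the amino group on N2 could steady negative character there, so that the barrier should be lowered somewhat.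

What did it picture for the geometry? The forecaster expected the breaking bond to be stretched beyond an ordinary single bond between carbon and nitrogen. It expected the forming bond to be still long, since the migrating carbon should sit roughly in the middle above the frame. The forecaster judged breaking and making to be about equally advanced, so that the transition state would be central.

Where does C8 stand at the saddle point? The calculation gives 2.32 Å for C8-N2 and 2.59 Å for C8-C3 at the transition state.

How far has each bond changed there? A word on the measure: bond orders are Wiberg bond orders in the IAO basis and charges are IAO charges, at B3LYP-D3(BJ)/def2-SVP on the data set's geometries. The calculation gives a bond order of 0.32 for C8-N2 at the transition state and a bond order of 0.24 for C8-C3. In shares of the change, C8-N2 has made 67% of its change in bond order, and C8-C3 has made 24% of its change in bond order. At the transition state, C8-C3 is less advanced than C8-N2. Breaking is thus further ahead of making than the forecaster expected when it judged them about equally advanced. For the pair, the two forming and breaking bonds have made 46% of their change in bond order on average at the transition state.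

What of the frame that C8 bridges? The calculation gives a bond order of 1.49 for C5-C3 and a bond order of 1.38 for C5-N2. The charges it gives are -0.10 e on C8, -0.14 e on C3 and -0.27 e on N2.

How high is the barrier? On the convention: barriers are counted from the reactant as the data set optimised it on its own; unless something else is named they are given in electronic energy, in the gas phase, at B3LYP-D3/TZVP. The energies are the RGD1 data set's own, at B3LYP-D3/TZVP; the set assigned the saddle point to this reaction with a trained classifier and reports no path followed from it at a DFT level; bond orders and charges are ours, at B3LYP-D3(BJ)/def2-SVP on the data set's geometries. The data set lists this step in the opposite direction: the side told here as the reactant is the one that it lists as the product, and the barrier told here is counted from the data set's own energies of the saddle point and of that side. The calculation gives a barrier of 55.3 kcal/mol in electronic energy at B3LYP-D3/TZVP in the gas phase (above the reactant as the data set optimised it on its own).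

What separates the two sides? The calculation gives a -27.4 kcal/mol reaction energy in electronic energy at B3LYP-D3/TZVP in the gas phase (between the molecules of the two sides, each as the data set optimised it on its own). For the way back it gives a reverse barrier in electronic energy at B3LYP-D3/TZVP in the gas phase (above the product as the data set optimised it on its own) that comes to 82.7 kcal/mol.

What became of the forecast, item by item? On the barrier: the blind forecast of 32.0 kcal/mol for the barrier in electronic energy at B3LYP-D3/TZVP in the gas phase (above the reactant as the data set optimised it on its own) lies 23.3 kcal/mol under the calculated value. On the breaking bond: the blind forecast of 2.10 Å for C8-N2 at the transition state is 0.22 Å shorter than the calculated value. On the forming bond: the forecast of 2.20 Å for C8-C3 is 0.39 Å shorter than the calculated value. On the position of the saddle point: the blind forecast that the transition state would be central holds: the transition state is central.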